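Which groups sit on the reacting atoms of `CC(=O)c1ccc([C-:6]([CH:5]=[CH2:7])[N+:2]#[C:3]C)cc1>>CC(=O)c1ccc([C:6]2=[CH:5][CH2:7][C:3](C)=[N:2]2)cc1`? Read them off the left-hand side. C6 carries a benzene ring, and that ring has an acetyl group in the para position. C3 carries a methyl group. As drawn, from left to right, this step is a 1,5-electrocyclisation of a C-vinyl nitrile ylide.

What is the reactant, then? Its one ring is the benzene ring, and everything that reacts lies in the open chain C3, N2, C6, C5, C7. C3 is joined to N2 by a triple bond. N2 bears the formal positive charge and is bonded to C6, which bears the formal negative charge. Count those charges and you see that the molecule is neutral overall. C6 is bonded to C5, and C5 is joined to C7 by a double bond. C5 bears one hydrogen, and C7 is a methylene end with two. The two ends of the chain are C3 and C7.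

Which bonds have to change? C3-C7 forms, and it is the one new bond between atoms that were apart in the reactant. C5-C7 drops to a single bond. C6-C5 rises to a double bond. C3-N2 drops to a double bond. The acetyl group and the benzene ring are drawn the same on both sides.

And what do you get? The product has a new five-membered ring of C3, N2, C6, C5 and C7, closed by C3-C7, and it is drawn with formal charges on neither N2 nor C6. C7 is now a ring methylene, C6 bears the benzene ring, and C3 bears the methyl group.

On geometries from B3LYP-D3(BJ)/def2-SVP throughout: electronic energies in the gas phase, with barriers from the reactant at its lowest located minimum. This step's barrier is 12.5 kcal/mol at B3LYP/def2-SVP and 11.7 kcal/mol at B3LYP-D3(BJ)/def2-SVP: it moves by -0.8 kcal/mol. In its class, 39 steps computed alike, the same change comes to -0.8 kcal/mol in the median and to between -1.5 kcal/mol and -0.2 kcal/mol in eight of ten: this step lies inside that span. What to allow for on a next step of this class computed alike: 0.7 kcal/mol around the barrier at B3LYP/def2-SVP with the class's median added, as in eight of ten or more of these steps. On this step itself 12.5 kcal/mol with the median added gives 11.7 kcal/mol, 0.0 kcal/mol from the 11.7 kcal/mol at B3LYP-D3(BJ)/def2-SVP: within that allowance; without the median added the miss is 0.8 kcal/mol; this step is itself among the 39 steps counted.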